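Which bonds form and which break when a sulfenic acid adds to an alkyne? On the alkyne `C[C:2]#[C:6]C`, a methyl group sits on each of the reacting carbons C2 and C6; on the sulfenic acid `CCC[S:8][OH:4]`, a propyl group sits on S8, and H4 sits on O4. The product side holds one molecule, the vinyl sulfoxide `CCC[S@:8](/[C:6](C)=[CH:2]/C)=[O:4]`. As drawn, from left to right, this step is a syn addition of a sulfenic acid to an alkyne over five centres, giving the vinyl sulfoxide. Two bonds are new on the product side, C2-H4 and C6-S8, and one is gone, O4-H4. The link between C2 and C6, a triple bond in the alkyne, is drawn as a double bond in the vinyl sulfoxide. The sulfur-oxygen link, drawn single in the sulfenic acid, is drawn double in the product. As drawn, H4 and S8 lie on the same side of C2-C6, with the two methyl groups on the opposite side. S8 is drawn as a stereocentre with one defined configuration. A single level serves throughout, B3LYP-D3(BJ)/def2-SVP in the gas phase, for geometries and harmonic frequencies too; in this class two molecules become one; a reaction energy here is the product side's energy less the reactant side's, taken between the separate, relaxed molecules of the two sides; free energies are for ideal gases at 298.15 K, each species at 1 atm. This step has an electronic reaction energy of -23.3 kcal/mol; in free energy it stands at -7.8 kcal/mol: a correction of +15.5 kcal/mol. +13.5 kcal/mol is the entropy term by itself: two freely moving molecules have become one, which trades translation and rotation for vibration; the rest of the correction, +2.0 kcal/mol, is zero-point energy and thermal enthalpy. Over 22,021 computed steps of every class in which two molecules become one (up to 28 non-hydrogen atoms), the corrections centre on a median of +18.1 kcal/mol, with four in five between +16.1 kcal/mol and +19.7 kcal/mol; where no class is known, add 18.1 kcal/mol to the electronic reaction energy and keep a margin of 2.0 kcal/mol. The margin is too narrow for some kinds of joining, though, whose correction is only about 15 kcal/mol. Narrowed to this class (289 counted steps) the median correction is +15.2 kcal/mol and four in five fall between +14.0 kcal/mol and +16.5 kcal/mol; the step told here stands inside that range. Knowing the class sharpens the estimate: add 15.2 kcal/mol to the electronic reaction energy of a further step to reach the one in free energy, margin 1.3 kcal/mol, as far as that range reaches from the median; such a margin covers the correction alone and says nothing of how accurate either reaction energy is. For this step the coarser estimate is -5.2 kcal/mol, the computed value -7.8 kcal/mol: 2.6 kcal/mol away, outside the coarser rule's margin of 2.0 kcal/mol. The class's rule yields -23.3 kcal/mol plus 15.2 kcal/mol, that is -8.1 kcal/mol, and leaves 0.3 kcal/mol to the computed -7.8 kcal/mol: inside the class's margin of 1.3 kcal/mol; the nearer estimate is the class's.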